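What are the bonds that change in the step `CS[C:1](=[S:5])[O:7][c:2]1ccc(-c2ccoc2)cc1>>CS[C:1]([S:5][c:2]1ccc(-c2ccoc2)cc1)=[O:7]`, and what barrier does the calculation give for it? C2-S5 has to be made and C2-O7 has to be broken. The step drawn here, read from left to right, is a 1,3 shift of an aryl group from oxygen to sulfur in O-aryl thiono compounds.

The reactant is a dithiocarbonate ester with an aryl group on oxygen and a methyl group on sulfur. Its central carbon, C1, has three neighbours: S5 through a double bond, O7 through a single bond, and the sulfur of a methylsulfanyl group through a single bond. S5 is terminal, with C1 as its one bonded atom. O7 is the bridge between C1 and the aryl group, bonded to C1 on one side and to C2 on the other. C2 is a carbon of a six-membered benzene ring and bears no hydrogen. The ring carbon para to C2 bears a furan ring, joined through a carbon-carbon single bond.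

The product is an isomer with the aryl group and the methyl group each on a sulfur. C2-S5 is its new bond, and S5 now bridges C1 and C2. C1-S5 drops to a single bond. O7-C1 rises to a double bond, and O7 is now a terminal carbonyl oxygen with C1 as its one bonded atom.

Electronic energies in the gas phase, barriers from the reactant at its lowest located minimum; both levels on geometries from B3LYP-D3(BJ)/def2-SVP. Between B3LYP/def2-SVP and B3LYP-D3(BJ)/def2-SVP this step's barrier moves by -0.2 kcal/mol: from 40.7 kcal/mol to 40.5 kcal/mol. The median move among 253 steps of its class computed alike is -0.2 kcal/mol; eight of ten of those steps lie between -0.5 kcal/mol and +0.3 kcal/mol: this step lies inside that span. At -0.2 kcal/mol the class's median move adds little, so the allowance matters most; what carries over to a next step computed alike is the barrier at B3LYP/def2-SVP plus the class's median, with an allowance of 0.5 kcal/mol, as an estimate of the barrier at B3LYP-D3(BJ)/def2-SVP: in the class itself that held for eight of ten or more of the steps. If nothing is added, this step's barrier at B3LYP/def2-SVP is 0.2 kcal/mol off the one at B3LYP-D3(BJ)/def2-SVP; the sum comes to 40.5 kcal/mol with the median, 0.0 kcal/mol away: within the allowance. This step belongs to the 253 steps counted.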